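`C/[CH:8]=[N+:4](/C)[O-:7].COCC[C:2]#[CH:3]>>COCC[C:2]1=[CH:3][C@H:8](C)[N:4](C)[O:7]1`

`C/[CH:8]=[N+:4](/C)[O-:7].FC[C:2]#[CH:3]>>C[C@@H:8]1[N:4](C)[O:7][C:2](CF)=[CH:3]1`

Each of the two reactions drawn here, read from left to right, is a 1,3-dipolar cycloaddition of a nitrone to an alkyne.

What stays the same in both reactions is the nitrone and the way it is joined to the alkyne. In the nitrone, C8 carries a methyl group and a hydrogen and is doubly bonded to N4; N4 bears a second methyl group and a formal positive charge, and O7, singly bonded to N4, bears a formal negative charge. Each alkyne is terminal: C3 carries a hydrogen, and C2 carries a methylene group. In the methoxymethyl member and in the fluoro member alike, two bonds form in the same step, C8-C3 and O7-C2, and no bond breaks outright as drawn. C8-N4 drops to a single bond, and C3-C2 goes from a triple to a double bond. The one group that is changed stands on the methylene carbon: a methoxymethyl group in the methoxymethyl member, a fluorine atom in the fluoro member. That carbon is next to C2, an atom that gains a bond, and the changed group itself sits on no reacting atom. Each product is an uncharged ring of five atoms: O7, C2, C3, C8 and N4.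

All barriers here are electronic energies in the gas phase; which barrier is the lower is said only for gaps over 1.0 kcal/mol; both members' barriers are counted from the separated molecules; one set of geometries, from B3LYP-D3(BJ)/def2-SVP, serves both levels.

The methoxymethyl member's barrier stands at 15.9 kcal/mol and the fluoro member's at 12.3 kcal/mol at B3LYP/def2-SVP; between the two lies a gap of 3.6 kcal/mol, the fluoro member being the lower.

At B3LYP-D3(BJ)/def2-SVP the calculation gives 7.0 kcal/mol for the methoxymethyl member and 5.8 kcal/mol for the fluoro member, a gap of 1.2 kcal/mol with the fluoro member as the lower.

Between B3LYP/def2-SVP and B3LYP-D3(BJ)/def2-SVP the two barriers move by -8.9 kcal/mol (the methoxymethyl member) and -6.5 kcal/mol (the fluoro member); taken as the fluoro member's barrier less the methoxymethyl member's, the gap is -3.6 kcal/mol at B3LYP/def2-SVP and -1.2 kcal/mol at B3LYP-D3(BJ)/def2-SVP, a move of 2.4 kcal/mol.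

Across 266 counted pairs of 274 reactions in this class, a barrier's move has a median size of 7.4 kcal/mol, a gap's move one of 0.6 kcal/mol, and eight of ten gaps move by no more than 1.1 kcal/mol; where the gap is called at B3LYP/def2-SVP, in 181 pairs, the order holds at B3LYP-D3(BJ)/def2-SVP in 157, turns in 2 and is too close to call in 22; this pair is one of those counted.

If a further pair of this class is in question, the gap at B3LYP/def2-SVP stands for the gap at B3LYP-D3(BJ)/def2-SVP, give or take 1.1 kcal/mol in eight cases of ten; against a gap's 0.6 kcal/mol, a barrier's own median move is 7.4 kcal/mol: twice as much or more; these numbers are on the change of level alone, not on how true either level is.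

With 2.4 kcal/mol, the move of this pair's gap lies beyond the allowance of 1.1 kcal/mol; the fluoro member has the lower barrier at B3LYP/def2-SVP and at B3LYP-D3(BJ)/def2-SVP alike: the order holds.

How often such an estimate holds was counted on some computed cases of the class; for further cases it may hold less often.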